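The bonds to be made and broken are read from the labelled reaction: `O=[C:2]=[CH:1]C(F)(F)F.O=[C:4]=[CH:6]C(F)(F)F>>O=[C:2]1[C@@H:1](C(F)(F)F)[C:4](=O)[C@@H:6]1C(F)(F)F`. As drawn, from left to right, this step is a [2+2] cycloaddition of two ketenes to a cyclobutane-1,3-dione. On the left stand two molecules of one and the same ketene, written with separate labels. In one, C2 carries a doubly bonded oxygen and is doubly bonded to C1; in the other, C4 carries a doubly bonded oxygen and is doubly bonded to C6. C1 and C6 each bear one hydrogen and one trifluoromethyl group. On the right stands a single molecule built on a four-membered ring of carbon atoms. C1-C4 and C2-C6 form between the two ketene molecules, and each new bond joins a carbon bearing a trifluoromethyl group to a carbonyl carbon. No bond breaks outright: C1-C2 drops to a single bond, and C6-C4 drops to a single bond. In the product, C2 and C4 are carbonyl carbons, each bonded to its oxygen and to both C1 and C6. C1 and C6 each have four single bonds, and the drawing gives each of them a defined configuration. The energies are electronic, in the gas phase; one set of geometries, optimised at B3LYP-D3(BJ)/def2-SVP, serves both levels; by reaction energy is meant the difference between the separate, relaxed molecules of the two sides. From B3LYP-D3(BJ)/def2-SVP to B3LYP-D3(BJ)/def2-TZVP this step's reaction energy goes from -23.6 kcal/mol to -14.7 kcal/mol, a shift of +8.9 kcal/mol. In this class, with 52 steps counted, the median shift is +6.9 kcal/mol and eight of ten fall between +6.0 kcal/mol and +8.0 kcal/mol; among those counted, this step lies over that span. With a further step of this class in hand, the estimate of the reaction energy at B3LYP-D3(BJ)/def2-TZVP is the value at B3LYP-D3(BJ)/def2-SVP plus 6.9 kcal/mol; 1.1 kcal/mol is the margin, as far as that span reaches from the median; the margin tells how well the one level can stand in for the other in this class, not how accurate either is. On this step: -23.6 kcal/mol plus 6.9 kcal/mol gives -16.7 kcal/mol, against -14.7 kcal/mol at B3LYP-D3(BJ)/def2-TZVP; the two values lie 2.0 kcal/mol apart, outside the margin. This step's reaction energy is better taken from ωB97M-V/def2-TZVP, which on the same geometries gives -21.1 kcal/mol.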